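Problem: for the step `[H]/[N:1]=[C:8](/C)[C:5](=O)[O:7]C>>C[O:7][NH:1][C:8](C)=[C:5]=O`, how high is the barrier, and what is the reaction energy between the two ends of the path? The convention for the reply is this: energies are given in electronic energy at B3LYP-D3(BJ)/def2-SVP in the gas phase, unless something else is named, and a barrier is counted from the minimum at the reactant end of the path.

Solution. The drawn structures show a methoxy group that leaves the ester carbon and ends on the imine nitrogen. C5-O7 breaks and O7-N1 forms. C8-N1 drops to a single bond, and C5-C8 rises to a double bond. N1, C8, C5 and O7 stand in a chain, so the reacting atoms close a ring of four atoms at the transition state, with O7 between its old partner and its new one.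

How costly is such a shift? The forecaster reasoned that the oxygen would have to keep partial bonds to both ends of a tight ring at once, with poor overlap. It reasoned that a strong bond to carbon is given up for a weak bond to nitrogen, so that the product should lie above the reactant. From these two points it expected a barrier beyond what a thermal process would tolerate. For the geometry the forecaster pictured the oxygen roughly midway between C5 and N1. It expected a late transition state, so that the breaking bond should be stretched somewhat more than the forming bond is short of its final length.

The optimised saddle point stands on a 94.6 kcal/mol barrier in electronic energy above the minimum at the reactant end of the path at B3LYP-D3(BJ)/def2-SVP in the gas phase. On the height of the climb, the blind forecast of 52.0 kcal/mol for the barrier in electronic energy above the minimum at the reactant end of the path at B3LYP-D3(BJ)/def2-SVP in the gas phase lies 42.6 kcal/mol under the calculated value. The product end of the path gives a 65.8 kcal/mol reaction energy in electronic energy between the minima at the two ends of the path at B3LYP-D3(BJ)/def2-SVP in the gas phase.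

Where does the oxygen sit? The geometry has O7-N1 at 2.05 Å and C5-O7 at 2.36 Å at the transition state. For the new bond, the forecast of 1.90 Å for O7-N1 is 0.15 Å shorter than the calculated value and counts as a hit. The forecast of 1.95 Å for C5-O7 is 0.41 Å shorter than the calculated value.

How far have the two bonds changed? Here the charges are IAO charges and the bond orders are of Wiberg's kind, in the IAO basis. In the calculation C5-O7 has made 81% of its change in bond order at the transition state, while O7-N1 has made 46% of its change in bond order. As to the position on the path, the transition state is late.

The answer: a barrier of 94.6 kcal/mol in electronic energy above the minimum at the reactant end of the path at B3LYP-D3(BJ)/def2-SVP in the gas phase; a reaction energy of 65.8 kcal/mol in electronic energy between the minima at the two ends of the path at B3LYP-D3(BJ)/def2-SVP in the gas phase.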